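Notes to self on one swap in an acid-plus-ketenimine addition. What the drawings give: the partner `C=[C:4]=[N:6]C` is common to both reactions, with C4 as the central carbon of the cumulated unit and N6 carrying a methyl group. The other partner is `O=[C:8](O)[OH:9]` in the hydroxy member and `C[C:8](=O)[OH:9]` in the methyl member. C8 is the carbonyl carbon, O9 the hydroxyl oxygen bonded to it. The group that varies sits directly on C8, an atom that takes part in two of the changing bonds. The whole step for the hydroxy member is `C=[C:4]=[N:6]C.O=[C:8](O)[OH:9]>>C=[C:4]([N:6](C)[C:8](=O)O)[OH:9]`. Reading reactant against product: N6-C8 forms, C4-O9 forms, C8-O9 breaks. The four reacting atoms make a four-membered ring at the saddle point. The products are `C=C(O)N(C)C(=O)O` and `C=C(O)N(C)C(C)=O`, one molecule each.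

What would one expect from the structures alone? The forecaster reasoned that the readiness of C8 to take up the nitrogen lone pair should govern the barrier. It reasoned that a hydroxy group on C8 would feed its lone pair into the carbonyl, and that this would leave C8 a poorer partner for N6. The forecaster mistakenly thought the same donation would also make the O9 lone pair slower to reach for C4; in fact that donation competes with O9's own and, if anything, leaves the O9 lone pair more available. Bending C8 out of its flat arrangement was expected to cost extra with that delocalisation in place. The methyl group was thought to donate only weakly, so the forecaster expected the methyl member to have the lower barrier by a moderate margin.

Conventions before any energy: barriers are counted from the separate reactants, each as the data set optimised it on its own; unless something else is named they are given in electronic energy, in the gas phase, at B3LYP-D3/TZVP. The energies are the RGD1 data set's own, at B3LYP-D3/TZVP; the set assigned each saddle point to its reaction with a trained classifier and reports no path followed from any of them at a DFT level; bond orders and charges are ours, at B3LYP-D3(BJ)/def2-SVP on the data set's geometries.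

On the two barriers: the blind forecast that the methyl member would have the lower barrier does not hold: the barrier in electronic energy at B3LYP-D3/TZVP in the gas phase (above the separate reactants, each as the data set optimised it on its own) for the methyl member, 43.1 kcal/mol, is higher than that for the hydroxy member, 37.2 kcal/mol. The calculation gives the difference directly: the barrier in electronic energy at B3LYP-D3/TZVP in the gas phase (above the separate reactants, each as the data set optimised it on its own) of the hydroxy member lies 5.9 kcal/mol below that of the methyl member. On the size of the gap: the blind forecast of 3.0 kcal/mol for the gap by which the methyl member would lie below the other, both barriers taken in electronic energy at B3LYP-D3/TZVP in the gas phase (above the separate reactants, each as the data set optimised it on its own), came out 8.9 kcal/mol too large.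

Now the two saddle points side by side. For everything on bonds, the bond orders are of Wiberg's kind, in the IAO basis, at B3LYP-D3(BJ)/def2-SVP on the data set's geometries. Where each sits overall: the transition state is central in both members. The calculation finds that the two members are about the same in the mean share of their change in bond order that the three forming and breaking bonds have made, the share of its change in bond order that C4-O9 has made and the share of its change in bond order that C8-O9 has made, all at the transition state. That leaves N6-C8, the bond between the nitrogen and the carbon that carries the varied group. The calculation gives this comparison: the share of its change in bond order that N6-C8 has made at the transition state of the methyl member, 44%, is smaller than that at the transition state of the hydroxy member, 61%. Within the hydroxy member, at the transition state of the hydroxy member, N6-C8 is further along than C4-O9. Within the methyl member, at the transition state of the methyl member, C8-O9 and N6-C8 are about equally far along. On how evenly the three bonds change, the synchronicity at the transition state of the methyl member, 0.92, is larger than that at the transition state of the hydroxy member, 0.85. For the product side the calculation finds that the reaction energy in electronic energy at B3LYP-D3/TZVP in the gas phase (between the molecules of the two sides, each as the data set optimised it on its own) for the methyl member, -24.8 kcal/mol, is higher than that for the hydroxy member, -31.3 kcal/mol.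

Which share of bond change goes with the lower barrier in this pair?

In this pair the lower barrier in electronic energy at B3LYP-D3/TZVP in the gas phase goes with the larger share of its change in bond order that N6-C8 has made at the transition state.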